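The groups at the reacting atoms can be read straight off the drawing, `COc1cccc(-[c:8]2[n:9][n:1](C)[c:4](=O)[o:2]2)c1>>COc1cccc([C:8]#[N+:9][N-:1]C)c1.O=[C:4]=[O:2]`. The reactant `COc1cccc(-[c:8]2[n:9][n:1](C)[c:4](=O)[o:2]2)c1` is built on a five-membered ring of C8, N9, N1, C4 and O2. C8 carries an aryl group, a benzene ring with a methoxy group meta to the point of attachment. N1 carries a methyl group. C4 carries an exocyclic carbonyl oxygen, and its ring neighbours are N1 and O2. O2 links C4 to C8 and bears no group of its own. N9 stands between C8 and N1 and likewise bears no substituent. None of the five ring atoms carries a hydrogen; the hydrogens of the reactant lie on the methyl group, the aryl ring and the methoxy group. As drawn, from left to right, this step is a loss of carbon dioxide from a 1,3,4-oxadiazol-2(3H)-one to a nitrile imine.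

Two bonds break in this step, C8-O2 and N1-C4, and both belong to the ring. Cutting them divides the ring into two pieces: one holds the three ring atoms C8, N9 and N1, the other the two ring atoms C4 and O2. No new bond forms between any pair of atoms, and no hydrogen changes its place. The first piece keeps both of its substituents, the aryl group on C8 and the methyl group on N1, which now stand at the two ends of the open chain of the nitrile imine `C[N-:1][N+:9]#[C:8]c1cccc(OC)c1`. That product is drawn with a triple bond between C8 and N9, a positive formal charge on N9 and a negative formal charge on N1, while N9-N1 is drawn as a single bond. The second piece keeps the carbonyl oxygen on C4 and departs as carbon dioxide `O=[C:4]=[O:2]`, where C4-O2 rises to a double bond. The reactant is drawn with no formal charges, and each of the two products is neutral overall.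

The drawing gives both end points of the step and stops there. The calculation followed the path from the saddle point down to both ends. How far have the two breaking bonds come at that saddle point, and how high does it stand?

How far a bond has come means the share that it has made of its change in Wiberg bond order between the path's two ends; energies are electronic, at B3LYP-D3(BJ)/def2-SVP, in the gas phase, counted from the minimum at the reactant end of the path. The step has a barrier of 53.4 kcal/mol and a reaction energy of +42.5 kcal/mol. The saddle point has C8-O2 at 2.48 Å (bond order 0.11) and N1-C4 at 1.64 Å (bond order 0.64). At the saddle point the two breaking bonds have come 67% of their way on the mean; its class, 89 steps computed alike, has a median of 70%, with eight of ten from 68% to 70%: this step lies at the lower edge of that span, within a point of its end. Of these steps the half with a reaction energy of +38.3 kcal/mol or under has its saddle points at a median of 70%, the other half at 69%: within a point of each other: in this class the two halves do not part; this step is of the more uphill half. Beside two other classes computed alike, from the most downhill on, each with its median reaction energy and the median of how far the bonds have come at its saddle points: 88 steps of the kind an allylboration of an aldehyde: -35.9 kcal/mol, 38%; 126 steps of the kind a Chapman rearrangement: -18.7 kcal/mol, 46%; this step's own class, 89 steps: +38.3 kcal/mol, 70%. Over the steps of this step's class the bond in C8-O2's place is the further along at the saddle point in 99 of every 100, the one in N1-C4's place in 0; in 1 the two are level or no call can be made; in this step C8-O2 is the further along. Eight of ten or more of the steps of this step's class keep within 2 points of its median; allow for as much on a next step of the class.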